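A: Start from the drawing, `Fc1ccccc1/[CH:1]=[CH:8]\[CH2:4][O:6][CH:9]=[CH2:7]`. C1 bears the fluorophenyl ring and is doubly bonded to C8. C8 is joined to the methylene C4, C4 hangs on O6, and O6 carries the vinyl group C9, C7.

B: So an allyl part and a vinyl part share one oxygen. Which atoms meet?

A: The two ends, C7 and C1. C7-C1 forms and O6-C4 breaks. Around them, C9-O6 rises to a double bond, and C4-C8 rises to a double bond. C7-C9 drops to a single bond, and C8-C1 drops to a single bond. That gives `Fc1ccccc1[C@H:1]([CH2:7][CH:9]=[O:6])[CH:8]=[CH2:4]`: an aldehyde, a terminal vinyl group, and C1 as a stereocentre that still holds the aryl ring.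

B: And the shape at the saddle point?

A: The reacting atoms form a ring of six atoms there, a chair. The geometries were optimised at B3LYP-D3(BJ)/def2-SVP in the gas phase. Every other level is a single point on those structures.

B: Then two things are open. How high is the barrier at the geometry's own level? How does the number differ at each of the other levels?

A: The convention comes before any energy: barriers are counted from the reactant at its lowest located minimum; unless something else is named they are given in electronic energy, in the gas phase, at B3LYP-D3(BJ)/def2-SVP. At the geometry's own level the climb comes out as a 29.4 kcal/mol barrier in electronic energy above the reactant at its lowest located minimum at B3LYP-D3(BJ)/def2-SVP in the gas phase.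

B: Take the other levels by name, one after another.

A: Next stands a 31.8 kcal/mol barrier in electronic energy above the reactant at its lowest located minimum at B3LYP/6-31G(d)//B3LYP-D3(BJ)/def2-SVP in the gas phase. The third entry is a 28.1 kcal/mol barrier in electronic energy above the reactant at its lowest located minimum at B3LYP-D3(BJ)/def2-TZVP//B3LYP-D3(BJ)/def2-SVP in the gas phase. The fourth is a 35.9 kcal/mol barrier in electronic energy above the reactant at its lowest located minimum at ωB97X-D/def2-TZVP//B3LYP-D3(BJ)/def2-SVP in the gas phase.

B: What of the energy between the two sides?

A: For reactant and product the calculation finds a reaction energy in electronic energy between the separate, relaxed molecules of the two sides at B3LYP-D3(BJ)/def2-SVP in the gas phase that comes to -13.9 kcal/mol. Then comes a reaction energy in electronic energy between the separate, relaxed molecules of the two sides at B3LYP/6-31G(d)//B3LYP-D3(BJ)/def2-SVP in the gas phase that comes to -12.8 kcal/mol. After that we have a reaction energy in electronic energy between the separate, relaxed molecules of the two sides at B3LYP-D3(BJ)/def2-TZVP//B3LYP-D3(BJ)/def2-SVP in the gas phase that comes to -13.3 kcal/mol. The fourth level yields a reaction energy in electronic energy between the separate, relaxed molecules of the two sides at ωB97X-D/def2-TZVP//B3LYP-D3(BJ)/def2-SVP in the gas phase that comes to -15.3 kcal/mol.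

B: Now the barrier shifts against the geometry's own level, in the same order.

A: In electronic energy in the gas phase, the change from B3LYP-D3(BJ)/def2-SVP to B3LYP/6-31G(d)//B3LYP-D3(BJ)/def2-SVP raises the barrier, counted from the reactant at its lowest located minimum, by 2.4 kcal/mol. In electronic energy in the gas phase, the change from B3LYP-D3(BJ)/def2-SVP to B3LYP-D3(BJ)/def2-TZVP//B3LYP-D3(BJ)/def2-SVP lowers the barrier, counted from the reactant at its lowest located minimum, by 1.2 kcal/mol.

B: And the remaining one?

A: In electronic energy in the gas phase, the change from B3LYP-D3(BJ)/def2-SVP to ωB97X-D/def2-TZVP//B3LYP-D3(BJ)/def2-SVP raises the barrier, counted from the reactant at its lowest located minimum, by 6.5 kcal/mol.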